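This discussion opens on the bond changes of one step, `[Rh+2:3]<-1<-2<-3<-4(<-[c-]5(C)[c]4([c]3(C)[c]1([c]25C)C)C)(<-[n:2]1cc2cccnc2nc1-c1cc(F)cc(C)[cH:1]1)[O:6]C(C)=[O:5]>>[Rh+2:3]<-1<-2<-3<-45(<-[n:2]6c(-c7cc(F)cc(C)[c:1]57)nc5c(cccn5)c6)(<-[O:6]=C([OH:5])C)<-[c-]5(C)[c]1(C)[c]4([c]3(C)[c]25C)C`. As drawn, Rh3-C1 and H1-O5 form, and C1-H1 breaks. The event joins two minima through a single saddle point. As drawn, the step is a metalation of an aromatic carbon by rhodium, with the proton passed to a bound carboxylate. The case rests on one computational treatment, described here at the outset. The neural network potential OrbMol v2 yielded the geometries and energies.

The drawing gives the surroundings of the metal. In the starting complex Rh3 holds pentamethylcyclopentadienyl and acetate. The carbocyclic ring holds Rh3 side-on, whereas acetate holds it through O6 alone, leaving O5 as the free oxygen of the carboxylate. A third ligand, N2, is a ring nitrogen in a fused pair of six-membered rings, and each ring of that pair contains nitrogen. The carbon beside N2 carries an aryl ring with fluorine and methyl substituents. C1 belongs to this aryl ring, between the carbon that carries the methyl group and the carbon attached to the fused rings. The complex carries a single positive charge in all, and no counterion was included.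

In the final drawing, C1 closes a five-membered ring containing Rh3 and N2, and the acetic acid formed remains on Rh3 through O6.

The drawing leaves several matters open. How far from Rh3 does C1 sit at each point? Has H1 left C1 by the saddle point, or does it lie between C1 and O5? Does the bond to O6 respond as the acetate takes up H1? What does the step cost, and where does it end?

The geometries answer the first three. At the start C1 touches Rh3, though the drawing shows no bond. Rh3-C1 reads 2.20 Å in the transition state, against 2.49 Å before the step and 2.06 Å after the step. C1-H1 is 1.10 Å before the step and 1.33 Å in the transition structure, and H1-O5 goes from 1.32 Å at the saddle to 0.99 Å after the step. The angle C1-H1-O5 measures 169° at the saddle. Rh3-O6 is 2.05 Å before the step, 2.11 Å in the transition structure and 2.17 Å after the step. The angle N2-Rh3-C1 is 77° at the transition state and 79° after the step, and the angle O6-Rh3-C1 measures 99° at the transition state.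

The energies answer the last, after one correction to their source. OrbMol v2 imitates ωB97M-V/def2-TZVPD; a small network taught at this level on like steps corrected its electronic energies. The scale is then fixed as follows. Barriers start from the starting form, as gas-phase electronic energy. This path carries a barrier of 6.6 kcal/mol. The path began from a single starting conformer. The second minimum sits 6.9 kcal/mol below the first. Two limits apply to these figures. Opening the carboxylate chelate comes before this step and is not in the barrier. Zero-point energy is left out of the electronic energies, while a hydrogen moves in this step.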